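`F[C@@H:3]([O:5][CH:4]=[CH2:6])[CH:2]=[CH2:7]`

The ring in which the bonds change has six atoms, C3, O5, C4, C6, C7 and C2, and at the saddle point it has the chair shape. The reactant, `C=CO[C@H](F)C=C`, labelled `F[C@@H:3]([O:5][CH:4]=[CH2:6])[CH:2]=[CH2:7]`, is an open-chain ether with no ring as drawn. Its oxygen O5 links two carbon fragments. On one side stands C4, which carries one hydrogen and is double-bonded to the terminal methylene carbon C6. On the other side stands C3, a stereogenic carbon that bears the fluorine, one hydrogen and O5. C3 is also bonded to C2, which carries one hydrogen and is double-bonded to the terminal methylene carbon C7. The heavy atoms thus form the chain C6, C4, O5, C3, C2, C7, and the fluorine on C3 is the one heavy atom outside it. The whole change is `F[C@@H:3]([O:5][CH:4]=[CH2:6])[CH:2]=[CH2:7]>>F/[CH:3]=[CH:2]/[CH2:7][CH2:6][CH:4]=[O:5]`. In this step C6-C7 forms and O5-C3 breaks. C4-O5 rises to a double bond and C3-C2 rises to a double bond. In the same step C6-C4 drops to a single bond and C2-C7 drops to a single bond. The product, `O=CCC/C=C/F`, labelled `F/[CH:3]=[CH:2]/[CH2:7][CH2:6][CH:4]=[O:5]`, is again an open chain, now of five carbons, with O5 at one end and the fluorine at the other. O5 is the oxygen of an aldehyde group at C4, which keeps its one hydrogen. C6 and C7 are two adjacent methylene groups in the middle of the chain. The fluorine stays on C3, which keeps its hydrogen and is now an alkene carbon. C3 is no longer stereogenic, and the alkene is drawn in the (E) form.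

This reaction's class has a card, which rests on 43 reactions of our own computing; each is, as drawn, a Claisen-type [3,3]-sigmatropic rearrangement of an allyl vinyl or allyl aryl ether, sulfide or amine, and has a path that joins its two ends; all of them are computed here along the path that passes through a chair-shaped saddle point and forms the new stereogenic double bond in the (E) form, and start from a 4-substituted allyl vinyl ether. At ωB97M-V/def2-TZVP//B3LYP-D3(BJ)/def2-SVP in the gas phase, all energies are electronic; a barrier counts from the minimum at the reactant end of the path. On the card the middle eight tenths of the barriers run from 27.7 kcal/mol to 30.9 kcal/mol, around a median of 29.3 kcal/mol. With each member left out in turn, the median of the others misses its barrier by 1.2 kcal/mol on the mean and comes within two kcal/mol for 86% of them. Made without this reaction, the estimate is 29.3 kcal/mol. Calculated, the barrier is 36.3 kcal/mol. That lies over the upper end of the span of the card's middle eight tenths. At 7.0 kcal/mol too low, the estimate's miss is larger than the card's mean error of 1.2 kcal/mol. At the saddle point, C6-C7: between 2.38 Å and 2.52 Å in eight of ten of the card's reactions, 2.48 Å by the card's estimate, 2.33 Å in the calculation; O5-C3: between 1.92 Å and 1.97 Å in eight of ten of the card's reactions, 1.95 Å by the card's estimate, 1.91 Å in the calculation. By how far its bonds have changed, this is a central transition state.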